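A: Start with the ring as drawn, `C[CH:7]1[NH:3][C:9](=O)[CH2:1]1`. It has four ring atoms. C7 bears a methyl group and sits between N3 and the methylene carbon C1. C9 is the carbonyl carbon, bonded to N3 on one side and to C1 on the other. N3 carries one hydrogen.

B: And the products?

A: Two fragments, `[H]/[N:3]=[CH:7]/C` and `O=[C:9]=[CH2:1]`. C7-C1 breaks and N3-C9 breaks. C7-N3 rises to a double bond, and C1-C9 rises to a double bond. The reacting atoms are just the four of the ring.

B: What would one anticipate from that alone?

A: A forecaster who saw only the structures reasoned that the two breaking bonds differ in kind. It thought that the lone pair on the nitrogen strengthens the amide link. The forecaster argued that the ring carbon-carbon bond is an ordinary one, and that the methyl group and the carbonyl group would each help the centres left by its cleavage. It therefore expected the carbon-carbon bond to go ahead of the amide bond, and it expected the path to cross one saddle point in two stages.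

B: And the position of the saddle point, and its height?

A: The forecaster reasoned that the ring opening gives up the amide and makes a ketene, so the transition state should be late. It also held that cleaving two single bonds unaided would cost a lot of energy.

B: Then follow the path. Conventions, please.

A: For the energies, barriers are counted from the minimum at the reactant end of the path; unless something else is named they are given in electronic energy, in the gas phase, at B3LYP-D3(BJ)/def2-SVP. For the bonds, bond orders are Wiberg bond orders in the IAO basis.

B: Take a point on the way up and look at both breaking bonds.

A: The calculation gives that at 27% of the stretch of the path in which the bonds change the electronic energy at B3LYP-D3(BJ)/def2-SVP in the gas phase is 38.3 kcal/mol above the minimum at the reactant end of the path, with C7-C1 at 2.00 Å (bond order 0.82), N3-C9 at 1.43 Å (1.02).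

B: Where does the top of the path stand?

A: By the calculation, the transition state lies at 64% of the stretch of the path in which the bonds change. The calculation gives a barrier of 66.6 kcal/mol in electronic energy above the minimum at the reactant end of the path at B3LYP-D3(BJ)/def2-SVP in the gas phase. On the same geometry it gives a barrier of 69.1 kcal/mol in electronic energy above the minimum at the reactant end of the path at ωB97M-V/def2-TZVP//B3LYP-D3(BJ)/def2-SVP in the gas phase.

B: How does the height compare with what was guessed?

A: On the height, the blind forecast of 52.0 kcal/mol for the barrier in electronic energy above the minimum at the reactant end of the path at B3LYP-D3(BJ)/def2-SVP in the gas phase came out 14.6 kcal/mol too low.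

B: And the position?

A: On that, the blind forecast that the transition state would be late holds: judged by how far the bond changes have come, the transition state is late.

B: How do the two breaking bonds stand at the saddle point itself?

A: The calculation finds that at the transition state, N3-C9 is less advanced than C7-C1.

B: Does that fix a sequence along the whole path?

A: On the sequence, the blind forecast that C7-C1 would change before N3-C9 along the path has the numbers leaning in its favour: they put C7-C1 ahead, though not by enough on every measure for a firm call.

B: And the number of stages?

A: Here the forecast that the path would run in two stages does not hold: along the path the bonds change in one stage.

B: Finish at the product end, with the same two bonds and the energy.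

A: The calculation gives that at 100% of the stretch of the path in which the bonds change the electronic energy at B3LYP-D3(BJ)/def2-SVP in the gas phase is 47.6 kcal/mol above the minimum at the reactant end of the path, with C7-C1 at 2.82 Å (bond order 0.02), N3-C9 at 2.22 Å (0.12).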